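How close can someone get to the barrier and the transition state of this step from the structures alone?

Let us begin with what the forecaster could see and what it could not. It could see the structures, the bonds that change, the level and the medium, and it could see no number of the calculation. Take the same drawing: `CCC[C:6](=[O:4])[C:1](C)(C)[B:5](C)C>>CCC[C:6]([O:4][B:5](C)C)=[C:1](C)C`.

As drawn, from left to right, this step is a 1,3-shift of boron from carbon to oxygen in an alpha-boryl ketone.

Read the left side atom by atom. C1 carries two methyl groups and the boron atom B5, and B5 carries two methyl groups of its own. C1 is also joined to C6, the carbonyl carbon, whose oxygen is O4 and whose other neighbour is a propyl chain. On the right side, B5 is bonded to O4 and C1 is doubly bonded to C6, which still carries O4 and the propyl chain. B5-O4 forms and B5-C1 breaks. C1-C6 rises to a double bond, and C6-O4 drops to a single bond.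

Now follow the forecaster's reasoning from that drawing. The forecaster reasoned that the empty p orbital on boron would accept a lone pair of the carbonyl oxygen. It reasoned that the carbon-boron bond would release its electrons into the forming carbon-carbon pi bond, and that no formal charges would need to be separated. The forecaster expected a clearly exothermic step, since it judged the boron-oxygen bond much stronger than the boron-carbon bond. The forecaster thought that the two methyl groups on C1 would weaken the bond that breaks, and that the tetrasubstituted alkene of the product would be well stabilized. The forecaster concluded that the vacant orbital would keep the barrier beneath those of comparable shifts lacking one. It guessed a figure for the barrier and a length for each of B5-O4 and B5-C1. It reasoned that a strongly downhill step should put the transition state on the reactant side. B5-C1 would be stretched there but unbroken, and B5-O4 would still be long, with the oxygen only beginning to bind boron. The forecaster concluded that the transition state would be early.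

Now let us see what the calculation holds, one item at a time. On the energies, what follows is electronic energy at B3LYP-D3(BJ)/def2-TZVP on geometries from B3LYP-D3(BJ)/def2-SVP in the gas phase, with each barrier counted from the minimum at the reactant end of the path, wherever nothing else is named. The step has a barrier that comes to 10.9 kcal/mol above the minimum at the reactant end of the path, in electronic energy at B3LYP-D3(BJ)/def2-TZVP//B3LYP-D3(BJ)/def2-SVP in the gas phase. The blind forecast of 15.0 kcal/mol for the barrier in electronic energy above the minimum at the reactant end of the path at B3LYP-D3(BJ)/def2-TZVP//B3LYP-D3(BJ)/def2-SVP in the gas phase turned out 4.1 kcal/mol too high. Next comes a reaction energy of -23.9 kcal/mol between the minima at the two ends of the path, in electronic energy at B3LYP-D3(BJ)/def2-TZVP//B3LYP-D3(BJ)/def2-SVP in the gas phase.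

Move on to the geometry, starting with the bond that breaks. In the optimised structures that bond goes from a B5-C1 distance of 1.61 Å at the reactant end of the path to a B5-C1 distance of 1.93 Å at the transition state. The forecast of 2.05 Å for B5-C1 turned out 0.12 Å too long, which counts as a hit. For the bond that forms, the computed structure has a B5-O4 distance of 1.56 Å. The forecast of 1.95 Å for B5-O4 turned out 0.39 Å too long. Then comes a B5-O4 distance of 1.37 Å at the product end of the path.

The saddle point itself has a single imaginary frequency of 256i cm-1. B5-C1 makes up 85% of the stretching of the two forming and breaking bonds in the imaginary mode, and B5-O4 makes up 15% of the stretching of the two forming and breaking bonds in the imaginary mode.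

What remains is the look of the transition state, and for that we need bond orders. Throughout what comes now, by bond order is meant the Wiberg bond order in the IAO basis, by charge the IAO charge, at B3LYP-D3(BJ)/def2-SVP. The two bonds on boron have a B5-O4 bond order of 0.72 at the transition state and a B5-C1 bond order of 0.50. The remaining pair has a C1-C6 bond order of 1.28 and a C6-O4 bond order of 1.28. B5-O4 has covered 57% of the way to its product bond order, and B5-C1 has covered 46% of the way to its product bond order. On average the two forming and breaking bonds stand at 52% of their change in bond order. Along the path the bonds change in one stage. The blind forecast that the transition state would be early does not hold: this is a central transition state.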